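Here is today's case on the board: `CCC[C:6]1=[CH:7][CH:8]=[CH:2][S:5][C:1]1(C)C>>CCC[C:6](/[CH:7]=[CH:8]\[CH:2]=[S:5])=[C:1](C)C`. What did the forecaster think on seeing those two structures? The forecaster thought that the sulfur end of the open chain would be the weak spot, a carbon-sulfur double bond being a reluctant pi bond.

Hold that thought and read the drawing with me. On the left you have a six-membered ring of five carbons and one sulfur, running S5, C1, C6, C7, C8, C2 and back to S5. C1 carries two methyl groups. C6 carries the propyl chain. The ring has two double bonds, C6-C7 and C8-C2. On the right the ring is gone: S5-C1 breaks. C6-C7 and C8-C2 each drop to a single bond, and C1-C6, C7-C8 and S5-C2 each rise to a double bond.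

As drawn, from left to right, this step is a six-electron ring opening of a 2H-thiopyran, in which the bond from sulfur to the saturated ring carbon breaks, to an open-chain thiocarbonyl compound with a cis middle double bond.

Now follow the reasoning from the structures alone. The forecaster reasoned that the ring would keep a normal carbon-sulfur single bond and two ordinary carbon-carbon double bonds, while the open chain would have to carry that weak pi bond. The opening should therefore be uphill, and the transition state should look like the open chain. What about the substituents? The forecaster expected some help from the two methyl groups on C1, since the opening would produce a tetrasubstituted alkene. And the sulfur atom? The forecaster reasoned that a large, soft atom with a long bond would permit a late transition state with the breaking bond stretched. The forecaster judged both the weak pi bond and the help from the methyl groups. It concluded with three guesses: a figure for the barrier, a figure for S5-C1 at the transition state, and a late transition state.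

So what happens in the calculation? The path runs in one stage, and the saddle point carries a single imaginary frequency of 217i cm-1. Start with the bond that breaks, since you can follow it directly. The optimised structures have S5-C1 at 1.86 Å at the reactant end of the path and S5-C1 at 2.66 Å at the transition state. For that distance, the forecast of 2.40 Å for S5-C1 came out 0.26 Å too short.

You also need one convention for what comes next: charges are IAO charges and bond orders are Wiberg bond orders in the IAO basis, at B3LYP-D3(BJ)/def2-SVP. How far has the breaking bond come at the saddle point? S5-C1 has made 74% of its change in bond order at the transition state. The saddle point shows S5-C1 with a bond order of 0.27. What about the rest of the ring? The three bonds drawn double on the right stand at S5-C2 with a bond order of 1.56, C1-C6 with a bond order of 1.44 and C7-C8 with a bond order of 1.45. The two drawn double in the ring have C6-C7 with a bond order of 1.33 and C8-C2 with a bond order of 1.37. The blind forecast that the transition state would be late holds: the transition state is late.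

Now look at the two atoms of the breaking bond. On the sulfur you find S5 with a charge of 0.16 e at the reactant end of the path and S5 with a charge of -0.08 e at the transition state. At the other end stand C1 with a charge of -0.01 e at the reactant end of the path and C1 with a charge of 0.12 e at the transition state.

That brings us to the energies, and here is the convention for them: unless something else is named, barriers are counted from the reactant at its lowest located minimum and given in electronic energy, in the gas phase, at ωB97M-V/def2-TZVP//B3LYP-D3(BJ)/def2-SVP. Take the overall balance of the step: the calculation gives a 20.6 kcal/mol reaction energy between the reactant and the product, each at its lowest located minimum, in electronic energy at ωB97M-V/def2-TZVP//B3LYP-D3(BJ)/def2-SVP in the gas phase.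

What does a surrounding medium do to the climb? At B3LYP-D3(BJ)/def2-SVP, in electronic energy, the SMD (solvation model based on density) continuum model of acetonitrile in place of the gas phase moves the barrier, counted from the reactant at its lowest located minimum, by 0.4 kcal/mol: the two values count as about the same. At B3LYP-D3(BJ)/def2-SVP, in electronic energy, the SMD (solvation model based on density) continuum model of toluene in place of the gas phase moves the barrier, counted from the reactant at its lowest located minimum, by 0.5 kcal/mol: the two values count as about the same.

And how high is the climb, level by level? Keeping the structures of the saddle point and of the minima on both sides as B3LYP-D3(BJ)/def2-SVP gave them, the barrier in electronic energy above the reactant at its lowest located minimum in the gas phase is 23.1 kcal/mol at B3LYP-D3(BJ)/def2-SVP, 22.4 kcal/mol at B3LYP-D3(BJ)/6-31G(d), 28.3 kcal/mol at PBE0-D3(BJ)/def2-TZVP, 28.9 kcal/mol at ωB97X-D/6-311+G(d,p) and 31.5 kcal/mol at ωB97M-V/def2-TZVP. The blind forecast of 29.0 kcal/mol for the barrier in electronic energy above the reactant at its lowest located minimum at ωB97M-V/def2-TZVP//B3LYP-D3(BJ)/def2-SVP in the gas phase came out 2.5 kcal/mol too low.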